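`O=C(O)c1c[nH]c2cc(F)c(-c3cc[c:2]([C@@H:6]4[CH2:1][CH2:5][CH2:4][CH2:3][O:7]4)cc3)c(F)c12`

The part that moves is the saturated ring C6-C1-C5-C4-C3-O7, with O7 joined back to C6, and it hangs from a benzene ring at C2 in this molecule: `O=C(O)c1c[nH]c2cc(F)c(-c3cc[c:2]([C@@H:6]4[CH2:1][CH2:5][CH2:4][CH2:3][O:7]4)cc3)c(F)c12`. No bond forms or breaks: this is a tetrahydropyran ring leaving its chair. C6 carries a hydrogen, the bond to O7 and the bond to C2, while C1, C5, C4 and C3 carry only hydrogens. Opposite C2, the benzene ring holds an indole with a fluorine on each side of the joint and a carboxylic acid on its nitrogen-bearing ring. The chair is the one in which C2 on C6 is equatorial. The structures and energies rest on OrbMol v2 (a neural network potential).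

The forecaster treated the ring as a cyclohexane-like chair with an oxygen in it and took the familiar chair-to-twist-boat cost as the starting point. O7 carried no hydrogens and its shorter carbon-oxygen bonds were thought to pucker the ring a little more, while eclipsing around C6-O7 and C3-O7 involved fewer hydrogen pairs, so the forecaster judged that the path would likely flatten the section holding O7 at the saddle point. The aryl group on C6 started in its comfortable equatorial place, and the forecaster reasoned that the twist-boat could keep it pseudo-equatorial and pointing outward, without a large new penalty. A small cost from lost staggering around the C6-C2 bond seemed possible, partly offset by free rotation of the aryl ring. Its weak contacts with ring hydrogens were taken to change little. The fluorines, indole and acid looked remote, spectators that could shift the energies only through a small change in the aryl twist. The forecaster concluded that the ring's own strain would dominate the result.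

Here is what the calculation gave for the ring. The ring starts as a chair and ends as a twist-boat. Numbers mean gas-phase electronic energy, counted from the starting minimum. The ring makes a climb of 10.2 kcal/mol to the saddle point. The path was traced from one starting conformer. For the barrier the forecast was 10.3 kcal/mol, 0.1 kcal/mol too high. The second minimum sits 5.4 kcal/mol above the first. The guess of 5.8 kcal/mol for end minus start ended up 0.4 kcal/mol too high. The twist-boat then faces a return barrier of 4.8 kcal/mol. The total pucker of the ring moves from 0.57 Å through 0.59 Å at the top of the barrier to 0.78 Å. The potential mimics ωB97M-V/def2-TZVPD. When you look at the drawing, keep your eye on C6, which holds the benzene ring, and on O7 beside it, with the indole and its acid at the far end of the molecule. Other ways out of this chair, and the other chair, were not computed.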